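`O=[C:7]1[O:6][CH2:2][CH:4]=[CH:5][C@H:3]1C(F)F>>O=[C:7]=[O:6].FC(F)/[CH:3]=[CH:5]\[CH:4]=[CH2:2]`

`COC[C@@H:3]1[CH:5]=[CH:4][CH2:2][O:6][C:7]1=O>>COC/[CH:3]=[CH:5]\[CH:4]=[CH2:2].O=[C:7]=[O:6]`

As drawn, from left to right, either reaction is a retro-hetero-Diels-Alder loss of carbon dioxide from a 3,6-dihydro-2-pyranone to a diene.

The difluoromethyl member and the methoxymethyl member share one skeleton: a six-membered cyclic ester whose ring holds one oxygen atom, a carbonyl carbon and one carbon-carbon double bond. In the labelled drawings the ring runs from the carbonyl carbon C7 through the ring oxygen O6 to the methylene carbon C2, then over the alkene carbons C4 and C5 to C3, which is bonded to C7. Two bonds break in each reaction, C3-C7 and C2-O6. Of the bonds that remain, C3-C5, C4-C2 and O6-C7 each rise to a double bond, and C5-C4 drops to a single bond. The one group that is changed sits on C3, which also bears one hydrogen: in the difluoromethyl member it is a carbon carrying two fluorine atoms and one hydrogen, in the methoxymethyl member a methylene carbon carrying a methoxy group. It therefore stands directly on a reacting atom, at one end of the breaking bond C3-C7. Each reaction gives carbon dioxide, built from C7, O6 and the carbonyl oxygen, and an open-chain diene with the carbon chain C2, C4, C5, C3, in which the changed group stands on the terminal carbon C3.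

The zero of both barriers is the reactant at its lowest located minimum; the geometries come from B3LYP-D3(BJ)/def2-SVP for both levels; every barrier below is an electronic energy in the gas phase; which barrier is the lower is said only for gaps over 1.0 kcal/mol.

At M06-2X/def2-TZVP the calculation gives 54.7 kcal/mol for the difluoromethyl member and 52.9 kcal/mol for the methoxymethyl member; the methoxymethyl member's is the lower by 1.8 kcal/mol.

For the difluoromethyl member the barrier at ωB97M-V/def2-TZVP is 53.3 kcal/mol, for the methoxymethyl member it is 52.0 kcal/mol; between the two lies a gap of 1.3 kcal/mol, the methoxymethyl member being the lower.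

Going from M06-2X/def2-TZVP to ωB97M-V/def2-TZVP, the barrier of the difluoromethyl member moves by -1.4 kcal/mol, that of the methoxymethyl member by -0.9 kcal/mol: the gap (the methoxymethyl member's barrier less the difluoromethyl member's) goes from -1.8 kcal/mol to -1.3 kcal/mol and so moves by 0.5 kcal/mol.

Taking the counted pairs of the class together, 387 pairs of 306 reactions, the median size of a barrier's move is 1.5 kcal/mol, that of a gap's move 0.2 kcal/mol; 0.4 kcal/mol or less holds for eight of ten gaps; among the 255 pairs with a called gap at M06-2X/def2-TZVP the order is the same at ωB97M-V/def2-TZVP for 243, the other way round for none and too close to call for 12; this pair is among those counted.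

As for a further pair of this class, the gap at ωB97M-V/def2-TZVP is estimated as the gap at M06-2X/def2-TZVP, plus or minus 0.4 kcal/mol in eight cases of ten; a barrier by itself moves by 1.5 kcal/mol in the median, at least twice as far as a gap (0.2 kcal/mol); none of these numbers says how accurate either level is.

This pair's own move of the gap, 0.5 kcal/mol, lies beyond the 0.4 kcal/mol of eight in ten; and the order stands: the lower barrier is the methoxymethyl member's at M06-2X/def2-TZVP and at ωB97M-V/def2-TZVP.

How often such an estimate holds was counted on some computed cases of the class; for further cases it may hold less often.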